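Which bonds change in this amine oxide, and what does it turn into?

Start with the groups around the reacting atoms in the drawing of the step: `C[N+:5](C)([C@H:9](c1ccccn1)[CH:2]=[CH2:1])[O-:7]>>C[N:5](C)[O:7][CH2:1]/[CH:2]=[CH:9]/c1ccccn1`. As drawn, from left to right, this step is a [2,3]-Meisenheimer rearrangement of an allylic amine oxide.

On the left-hand side, N5 carries a formal positive charge and four groups: two methyl groups, O7 with a formal negative charge, and C9. C9 is a stereocentre. Besides N5, it bears one hydrogen, a pyridine ring attached through the ring carbon next to the ring nitrogen, and a vinyl group made up of C2 and the methylene end C1.

The right-hand side is a neutral molecule with no formal charges. Its dimethylamino group sits on O7, and O7 sits on C1. At the other end of the chain, the pyridine ring stands on C9, trans to C1 across the double bond, and C9 is no longer a stereocentre.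

Across the step, a new bond C1-O7 forms, joining the oxygen to the methylene end of the vinyl group. C9-N5 breaks. C2-C9 rises to a double bond, and C1-C2 drops to a single bond.

All energies are electronic energies in the gas phase; the geometries come from B3LYP-D3(BJ)/def2-SVP and stay the same at both levels; a reaction energy is the difference between the reactant and the product, each at its lowest located minimum. From B3LYP-D3(BJ)/def2-SVP to ωB97M-V/def2-TZVP this step's reaction energy goes from -18.2 kcal/mol to -13.7 kcal/mol, a shift of +4.5 kcal/mol. Among the 91 steps counted for this class, shifts run from +1.3 kcal/mol to +4.1 kcal/mol in eight cases of ten, with a median of +3.3 kcal/mol; this step, one of those counted, lies over that span. For a further step of this class, add 3.3 kcal/mol to its reaction energy at B3LYP-D3(BJ)/def2-SVP to estimate the one at ωB97M-V/def2-TZVP, give or take 2.0 kcal/mol (how far that span reaches from its median); that margin is on the change of level alone; the margin, 2.0 kcal/mol, is more than half of the median's 3.3 kcal/mol: the rule tells which way the reaction energy shifts rather than by how much. Worked on this step, -18.2 kcal/mol plus 3.3 kcal/mol makes -14.9 kcal/mol; the calculation at ωB97M-V/def2-TZVP has -13.7 kcal/mol; the difference, 1.2 kcal/mol, is inside the margin; if the 3.3 kcal/mol is left out, the gap comes to 4.5 kcal/mol; since the margin is the span's longer side, a step beyond the end nearer the median can still lie inside it.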